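`CC(=O)c1ccc(-c2ccc(-[c:6]3[n:5][s:4][c:9](=O)[o:1]3)o2)cc1`

Notes to self, drawing first. C6 carries a furan ring, and that furan is joined to a benzene ring with an acetyl group on it. C6 also sits in the heterocycle, bonded to O1 and N5. Next along, N5 is bonded to S4, and O1 is bonded to C9. C9 is the ring's carbonyl carbon, with S4 as its other neighbour. The heterocycle is a five-membered ring. Written out, the step is `CC(=O)c1ccc(-c2ccc(-[c:6]3[n:5][s:4][c:9](=O)[o:1]3)o2)cc1>>CC(=O)c1ccc(-c2ccc([C:6]#[N+:5][S-:4])o2)cc1.O=[C:9]=[O:1]`.

As drawn, from left to right, this step is a loss of carbon dioxide from a 1,3,4-oxathiazol-2-one to a nitrile sulfide.

Two bonds break as drawn, C6-O1 and S4-C9. On the right, C6-N5 is drawn as a triple bond, with a positive formal charge on N5 and a negative one on S4, and C9-O1 is drawn as a double bond in carbon dioxide.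

The forecaster reasoned that S4-C9 was the weakest bond in the ring. It reasoned that C6-O1 would cost more to cleave and should lag. The forecaster concluded that S4-C9 would change before C6-O1. The forecaster pictured one concerted stage through a single saddle, with both bonds partly intact there and no discrete intermediate. The forecaster assumed that this ring opening to a high-energy dipole would be mildly exothermic, so the transition state should sit near the middle of the path. The forecaster reasoned that the furan on C6 would stabilise the charge developing at C6 and N5, which would lower the barrier a little.

Now the path. Unless something else is named, an energy here is an electronic energy at B3LYP-D3(BJ)/def2-SVP in the gas phase, and a barrier is counted from the minimum at the reactant end of the path. The bond orders are of Wiberg's kind, in the IAO basis and the charges are IAO charges. Bonds to watch: C6-O1 and S4-C9. 3% into the stretch of the path in which the bonds change, the electronic energy at B3LYP-D3(BJ)/def2-SVP in the gas phase stands at 7.6 kcal/mol above the minimum at the reactant end of the path; C6-O1 is 1.46 Å long (bond order 0.94), S4-C9 is 1.87 Å long (0.96).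

Where does the transition state lie? The transition state lies at 50% of the stretch of the path in which the bonds change. For the character of that saddle, the blind forecast that the transition state would be central does not hold: judged by how far the bond changes have come at the transition state, 62% on average (under 40% early, over 60% late), the transition state is late; the per cent of the stretch says where it lies on the way, which is another measure.

The climb to it comes out as a 43.7 kcal/mol barrier in electronic energy above the minimum at the reactant end of the path at ωB97M-V/def2-TZVP//B3LYP-D3(BJ)/def2-SVP in the gas phase. The path's own figure is a 35.3 kcal/mol barrier in electronic energy above the minimum at the reactant end of the path at B3LYP-D3(BJ)/def2-SVP in the gas phase. The blind forecast of 32.0 kcal/mol for the barrier in electronic energy above the minimum at the reactant end of the path at B3LYP-D3(BJ)/def2-SVP in the gas phase lies 3.3 kcal/mol under the calculated value.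

Do C6-O1 and S4-C9 change together or one after the other? C6-O1 is half changed at 34% of the stretch of the path in which the bonds change. S4-C9 is half changed at 49% of that stretch. C6-O1 is further along than S4-C9 at the transition state. The blind forecast that S4-C9 would change before C6-O1 along the path has the numbers leaning against it: they put C6-O1 ahead, though not by enough on every measure for a firm call. The forecast that the path would run in one stage holds: along the path the bonds change in one stage.

Now C6-O1 and S4-C9 once more. 99% into the stretch of the path in which the bonds change, the electronic energy at B3LYP-D3(BJ)/def2-SVP in the gas phase stands at 20.0 kcal/mol above the minimum at the reactant end of the path; C6-O1 is 2.46 Å long (bond order 0.02), S4-C9 is 2.70 Å long (0.10).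

At 99% of that stretch the path is not yet at its end: the energy there lies 12.3 kcal/mol above the minimum at the product end of the path. The calculation gives a 7.7 kcal/mol reaction energy in electronic energy between the minima at the two ends of the path at B3LYP-D3(BJ)/def2-SVP in the gas phase. The forecast of a mildly exothermic step does not hold at this level: between these minima the step is uphill. For steps of this kind the more reliable ωB97M-V/def2-TZVP puts the reaction energy about 9 kcal/mol higher than B3LYP-D3(BJ)/def2-SVP does, which would make it about +17 kcal/mol for this step.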